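What does this step do to its atoms, and how far apart do its two computed barriers lie?

Begin with the groups drawn on and next to the reacting atoms: `CC(=O)[N-:5][N+:1](C)=[CH2:7].C/[CH:6]=[CH:2]\[N+](=O)[O-]>>CC(=O)[N:5]1[N:1](C)[CH2:7][C@H:6](C)[C@@H:2]1[N+](=O)[O-]`. The step drawn here, read from left to right, is a 1,3-dipolar cycloaddition of an azomethine imine to an alkene.

In the dipole `[CH2:7]=[N+:1](C)[N-:5]C(C)=O`, N5 carries the negative charge and an acetyl group, N1 carries the positive charge and a methyl group, and C7 is a methylene end joined to N1 by a double bond. The alkene `C/[CH:6]=[CH:2]\[N+](=O)[O-]` has a methyl group on C6 and a nitro group on C2, and these two groups are drawn cis across the C6-C2 double bond. Two bonds form: C7-C6 joins the methylene end to the methyl-bearing carbon, and N5-C2 joins the acetyl-bearing nitrogen to the nitro-bearing carbon. C7-N1 drops to a single bond, and C6-C2 drops to a single bond. The product holds a new five-membered ring with two nitrogens side by side. In it, N1 and N5 carry no formal charge, and C6 and C2 are stereocentres, each bearing one hydrogen.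

Barriers from the separated molecules, in electronic energy, in the gas phase, on geometries optimised at B3LYP-D3(BJ)/def2-SVP. The barrier of this step: 12.0 kcal/mol at B3LYP/def2-SVP; 2.5 kcal/mol at B3LYP-D3(BJ)/def2-SVP; the move, -9.5 kcal/mol. The moves of 339 steps computed alike in its class have the median -9.6 kcal/mol; eight of ten of those steps lie between -10.8 kcal/mol and -8.3 kcal/mol: this step lies inside that span. The class's median added to the barrier at B3LYP/def2-SVP estimates the barrier at B3LYP-D3(BJ)/def2-SVP for a next step computed alike, 1.3 kcal/mol being the allowance: eight of ten or more of the steps counted came within the allowance. Taken as it is, this step's barrier at B3LYP/def2-SVP misses the one at B3LYP-D3(BJ)/def2-SVP by 9.5 kcal/mol; with the median added the sum reads 2.4 kcal/mol and misses by 0.1 kcal/mol: within the allowance. The 339 steps counted do not include this step. With the geometries unchanged, a better level, ωB97M-V/def2-TZVP, gives this step a barrier of 10.2 kcal/mol.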